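`N=[C:2]=[CH2:9].O=C[NH:8][CH3:5]`

Take the ring of six atoms in which the bonds change at the saddle point, C9, H5, C5, N8, H8 and C2, and find it for yourself in the reaction as drawn: `N=[C:2]=[CH2:9].O=C[NH:8][CH3:5]>>[H]/N=[CH:2]\[CH3:9].O=C[N:8]=[CH2:5]`. In this step two carbon-hydrogen bonds form, a carbon-hydrogen bond breaks, a hydrogen-nitrogen bond breaks, a carbon-nitrogen single bond becomes a double bond and a carbon-carbon double bond becomes a single bond; the steps of its class, steps that start from two molecules, taken from a public data set and computed anew, all share this pattern of bonds between the same elements. The class takes in which changing bonds share an atom and leaves out all else in a structure; in size the members go up to 10 non-hydrogen atoms.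

What are you looking at on the left? One molecule is ketenimine. Its carbon C2 carries two double bonds, one to a nitrogen with a single hydrogen on it, the other to C9, a methylene end. The other molecule is an amide, a formamide with a methyl group on its nitrogen. There N8 bears H8, the formyl group and the methyl carbon C5, and H5 is one of the three hydrogens on C5.

Where do the two hydrogens go? The H5-C5 bond breaks and the C9-H5 bond forms, and H8 changes partner in the same step: the H8-N8 bond breaks and the C2-H8 bond forms. And the bonds between the heavier atoms? C5-N8 rises to a double bond, and C9-C2 drops to a single bond.

What do you have on the right? One product is the imine of acetaldehyde, with a methyl group at C9 and the former H8 on C2. The other is an imine with a methylene end at C5, and its N8 bears the formyl group and no hydrogen.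

The two barriers are taken from the separated molecules; one level serves throughout, B3LYP-D3(BJ)/def2-SVP, for geometries and harmonic frequencies too; free energies are for ideal gases at 1 atm each, 298.15 K; in this class two molecules meet at the saddle point. From electronic to Gibbs free energy a barrier adds three changes: zero-point energy, thermal enthalpy, and entropy times minus the temperature. In free energy the barrier of this step reads 63.5 kcal/mol, in electronic energy 54.3 kcal/mol: they differ by the correction, +9.2 kcal/mol. By itself the entropy term is +12.9 kcal/mol: two molecules that moved freely are one unit at the saddle point, and that motion is now vibration. The class is counted over 51 steps: their median correction is +8.4 kcal/mol, and four in five of them fall between +7.5 kcal/mol and +9.2 kcal/mol; the step told here lies at the upper end of that range. For a further step of the class: its electronic barrier plus 8.4 kcal/mol, margin 0.9 kcal/mol: enough in at least four of five counted steps. 54.3 kcal/mol plus 8.4 kcal/mol makes 62.7 kcal/mol; computed: 63.5 kcal/mol; the gap, 0.8 kcal/mol, lies inside the margin. B3LYP-D3(BJ)/def2-SVP puts this step's electronic barrier too low: on the same geometries ωB97M-V/def2-TZVP gives 65.8 kcal/mol.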